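Read off the drawing: the reacting carbon carries an azide group and a para-substituted benzene ring, and the imine nitrogen next to it carries a methyl group: `CCOC(=O)c1ccc(/[C:8]([N:4]=[N+:2]=[N-:5])=[N:7]\C)cc1>>CCOC(=O)c1ccc(-[c:8]2[n:4][n:2][n:5][n:7]2C)cc1`. The step drawn here, read from left to right, is an azide-tetrazole ring closure.

The reactant is a benzene ring with two substituents opposite each other. One is an ethyl ester group, and the ester group takes part in none of the bond changes. The other substituent is attached through C8, which has three neighbours: a carbon of the benzene ring, N4 and N7. C8 is joined to N7 by a double bond, and N7 has the methyl group as its other substituent. C8 is joined to N4 by a single bond. The azide group is the chain N4, N2, N5, with the formal positive charge on N2 and the formal negative charge on the terminal atom N5. N2-N5 is drawn as a double bond in the azide group. N7 carries no formal charge. N5 and N7 are unbonded in the reactant.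

The reactant and product have the same atoms, so the two are isomers. N7-N5 is the one new bond, and it closes a ring. With that ring written in localised bonds, C8-N4 rises to a double bond, and N7-C8 and N4-N2 each drop to a single bond. The product `CCOC(=O)c1ccc(-[c:8]2[n:4][n:2][n:5][n:7]2C)cc1` has a new five-membered ring of one carbon and four nitrogens, C8, N4, N2, N5 and N7, and it carries no formal charges. C8 still bears the benzene ring, and N7 now bears N5 alongside C8 and the methyl group.

Both barriers are electronic energies in the gas phase, counted from the reactant at its lowest located minimum, on geometries from B3LYP-D3(BJ)/def2-SVP. Between B3LYP-D3(BJ)/def2-SVP and B3LYP-D3(BJ)/def2-TZVP this step's barrier moves by +0.7 kcal/mol: from 13.1 kcal/mol to 13.8 kcal/mol. Its class, 355 steps computed alike, has a median of -0.1 kcal/mol for that change, with eight of ten from -0.5 kcal/mol to +0.7 kcal/mol: this step lies at the upper edge of that span. Between B3LYP-D3(BJ)/def2-SVP and B3LYP-D3(BJ)/def2-TZVP the class's median move is small, -0.1 kcal/mol: on a next step of this class computed alike it is the allowance that counts: 0.8 kcal/mol around the barrier at B3LYP-D3(BJ)/def2-SVP with the median added, as in eight of ten or more of these steps. Tried on this step: 13.0 kcal/mol expected, 13.8 kcal/mol found at B3LYP-D3(BJ)/def2-TZVP: off by 0.8 kcal/mol, inside the allowance.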